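The alkene `CN(C)C(=O)[CH:5]=[C:1](C)C` carries two methyl groups on C1, while C5 bears a dimethylamide group and one hydrogen. Its partner `[CH:9]#[N+:4][CH2-:6]` is a chain of three heavy atoms: C9 bears one hydrogen and a triple bond to N4, N4 has a formal positive charge, and C6 is a methylene end with a formal negative charge. C9 and C6 are the two termini, and C1 and C5 are the two alkene carbons, so two pairings are open. Path 1, drawn as `[CH:9]#[N+:4][CH2-:6].CN(C)C(=O)[CH:5]=[C:1](C)C>>CN(C)C(=O)[C@@H:5]1[CH2:6][N:4]=[CH:9][C:1]1(C)C`, joins C9 to C1 and C6 to C5. Path 2, drawn as `[CH:9]#[N+:4][CH2-:6].CN(C)C(=O)[CH:5]=[C:1](C)C>>CN(C)C(=O)[C@H:5]1[CH:9]=[N:4][CH2:6][C:1]1(C)C`, joins C9 to C5 and C6 to C1. On either path two new bonds form, C1-C5 drops to a single bond and N4-C9 drops from a triple to a double bond. Each product holds a five-membered ring: `CN(C)C(=O)[C@@H:5]1[CH2:6][N:4]=[CH:9][C:1]1(C)C` and `CN(C)C(=O)[C@H:5]1[CH:9]=[N:4][CH2:6][C:1]1(C)C`. On path 1 the amide-bearing C5 ends up beside C6, and on path 2 beside C9.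

From the structures alone, the forecaster reasoned that the amide would make the alkene an acceptor with C1 as its electrophilic site. It reasoned that the lone pair on C9 would make that carbon the nucleophilic end of the partner, and that C6 would behave more like an imine carbon. The forecaster expected that this electronic match would send C9 to C1 and C6 to C5, the pairing of path 1. The two methyl groups on C1 should also trouble C9, with its single hydrogen, very little. The forecaster thought that on path 2 C6 would have to build its bond to the doubly methylated C1, and that the amide on C5 would pair with C9. The forecaster expected that path 1 would have the lower barrier, and that the gap between the two would be clear and more than marginal.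

Here the level is ωB97M-V/def2-TZVP//B3LYP-D3(BJ)/def2-SVP in the gas phase, energies are told in electronic energy and a barrier is measured from the separated molecules, save where something else is named. The blind forecast that path 1 would have the lower barrier holds: the barrier in electronic energy above the separated molecules at ωB97M-V/def2-TZVP//B3LYP-D3(BJ)/def2-SVP in the gas phase on path 1, 5.5 kcal/mol, is lower than that on path 2, 7.8 kcal/mol. As to the size of the separation, the blind forecast of 4.0 kcal/mol for the gap by which path 1 would lie below the other, both barriers taken in electronic energy above the separated molecules at ωB97M-V/def2-TZVP//B3LYP-D3(BJ)/def2-SVP in the gas phase, came out 1.7 kcal/mol too large, which counts as a hit.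

Both transition states are s-cis, with the oxygen of the carbonyl group on C5 on the same side of its bond to C5 as the double bond C1-C5. For the saddle points, charges are IAO charges and bond orders are Wiberg bond orders in the IAO basis, at B3LYP-D3(BJ)/def2-SVP. Along path 1, C9-C1 has made 31% of its change in bond order at the transition state of path 1, and C6-C5 has made 18% of its change in bond order. Along path 2, C9-C5 has made 22% of its change in bond order at the transition state of path 2, and C6-C1 has made 30% of its change in bond order. The transition state is early in both paths. Setting the two saddle points side by side, path 1 is favoured over path 2, of the paths computed, and the barrier in electronic energy above the separated molecules at ωB97M-V/def2-TZVP//B3LYP-D3(BJ)/def2-SVP in the gas phase of path 2 lies 2.3 kcal/mol above that of path 1.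

What do the charges at the two saddle points look like? C9 and C6 are the termini that change partners between the paths. The charge on C9 at the transition state of path 1, -0.08 e, is more positive than that at the transition state of path 2, -0.11 e. The charge on C6 at the transition state of path 1, -0.22 e, and that at the transition state of path 2, -0.22 e, are about the same. The alkene carbons come next. Path 1 shows -0.28 e on C5 at the transition state of path 1 and 0.08 e on C1. Path 2 shows -0.22 e on C5 at the transition state of path 2 and 0.04 e on C1.

Turning from the saddle points to the two ring products, the reaction energy in electronic energy between the separate, relaxed molecules of the two sides at ωB97M-V/def2-TZVP//B3LYP-D3(BJ)/def2-SVP in the gas phase on path 1, -73.7 kcal/mol, and that on path 2, -73.2 kcal/mol, are about the same. Last comes the comparison at the level of the geometries, where the barrier in electronic energy above the separated molecules at B3LYP-D3(BJ)/def2-SVP in the gas phase on path 2, 5.0 kcal/mol, is higher than that on path 1, 2.6 kcal/mol.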